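I start from the drawing: `C(CC)N[C@H:2]1[C@@H](Cc2n[nH]cc2C1)CCCOC.c12ccccc2C([N:6]([O:7])C1=O)=O>>[nH]1nc2C[C@H]([C:2](NCCC)Cc2c1)CCCOC.c1c2c(ccc1)C([N:6](C2=O)[OH:7])=O`. C2 carries H2, the propylamino nitrogen and two ring carbons. That carbocycle has six atoms and shares two carbons with a five-membered ring holding two nitrogens. One ring neighbour of C2 is a methylene group. The other bears a methoxypropyl chain. I turn to the second partner, the phthalimide oxyl. O7 is drawn as a radical oxygen on N6, and N6 stands between two carbonyl groups in a five-membered imide ring fused to a benzene ring.

Now the bonds. H2-O7 forms. C2-H2 breaks. The substrate becomes a carbon radical at C2, and the oxyl becomes a hydroxy imide.

Read left to right, the step is a hydrogen atom transfer to the phthalimide N-oxyl radical.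

The forecaster was given the structures, the bonds that change, the method and what was asked, but no number. The forecaster reasoned that the lone pair on the nitrogen beside C2 should stabilise the developing radical. It judged that the new oxygen-hydrogen bond would be only moderately strong, and it expected a step close to thermoneutral. It expected charge transfer towards the oxyl at the saddle point. It thought that this should hold the barrier down. It reasoned that a near-thermoneutral transfer should have a roughly central transition state. It reasoned that the carbon-side distance should exceed the oxygen-side distance because a carbon-hydrogen bond would naturally be longer.

I go to the geometry now. I begin with C2-H2 measuring 1.10 Å at the reactant end of the path. The saddle point shows an H2-O7 length of 1.36 Å and C2-H2 at 1.26 Å. On the oxygen side, the guess of 1.22 Å for H2-O7 proved 0.14 Å too short. The guess of 1.30 Å for C2-H2 turned out 0.04 Å too long. The product shows H2-O7 of length 1.00 Å at the product end of the path.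

The oxyl's own N6-O7 bond deserves a look as well. The computed structures have N6-O7 measuring 1.25 Å at the reactant end, N6-O7 at 1.32 Å in the transition structure and N6-O7 at 1.36 Å at the path's end.

I am done with lengths. Now I ask how high the step stands. Here the zero is the complex of the two partners, in gas-phase free energy (1 atm, 298 K, low modes after Grimme). A neural network potential named OrbMol v2 supplied both energies and geometries. The potential stands in for ωB97M-V with def2-TZVPD. A small network taught on like steps at the potential's target DFT level corrected each electronic energy. For this hydrogen transfer, I write down a barrier of 10.3 kcal/mol. The blind guess of 10.0 kcal/mol for the barrier lay 0.3 kcal/mol too low. The barrier is counted from a single conformer and arrangement of the partners, and a lower one may exist.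

One question remains. Where does the step end? The calculation closes it with an energy of reaction of 2.0 kcal/mol from one end of the path to the other, with the products still together as one complex. Thermal terms come from the uncorrected potential.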